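`C[C@@:3]12CC[C@@H:8]([N:7]=[N:6]1)[N:9]=[N:4]2>>C[C:3]1=[N:6][N:7]=[CH:8]CC1.[N:9]#[N:4]`

`CS[C@H]1C[C@@:3]2(C)[N:6]=[N:7][C@@H:8]1[N:9]=[N:4]2>>CS[C@H]1C[C:3](C)=[N:6][N:7]=[CH:8]1.[N:9]#[N:4]`

The two reactions drawn here belong to one class: read from left to right, each is a retro-Diels-Alder loss of dinitrogen from the bridged adduct of an azine and an alkene or allene.

The hydrogen member and the methylthio member share one bicyclic core. Its bridgeheads are C3, which carries a methyl group, and C8, which carries a hydrogen. Three two-atom bridges join these carbons: N4 and N9, joined by a double bond, with N4 on C3 and N9 on C8; N6 and N7, also joined by a double bond, with N6 on C3 and N7 on C8; and a chain of two carbons. In both reactions C3-N4 and N9-C8 break, and no bond forms between atoms that were unbonded. C3-N6 rises to a double bond, and C8-N7 rises to a double bond. N7-N6 drops to a single bond, and N4-N9 becomes a triple bond. The one changed group stands on the two-carbon chain: the chain carbon bonded to C8 bears a methylthio group, attached through sulfur, in the methylthio member and a hydrogen in the hydrogen member. This carbon lies next to the reacting atom C8, and its own bonds stay as drawn. The products are dinitrogen, made up of N4 and N9, and a six-membered ring of C3, N6, N7, C8 and the two chain carbons.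

The level and the medium stay the same throughout: B3LYP-D3(BJ)/def2-SVP, in the gas phase; each structure is optimised at B3LYP-D3(BJ)/def2-SVP, and the harmonic frequencies are computed on it at the same level; at 1.0 kcal/mol or less a gap counts as too close to call; the zero of both barriers is the reactant at its lowest located minimum; the zero-point-corrected energy is the electronic energy plus the zero-point energy of the harmonic vibrations.

The hydrogen member's barrier stands at 9.8 kcal/mol and the methylthio member's at 8.3 kcal/mol in electronic energy; between the two lies a gap of 1.5 kcal/mol, the methylthio member being the lower.

For the hydrogen member the barrier in the zero-point-corrected energy is 7.9 kcal/mol, for the methylthio member it is 6.5 kcal/mol, a gap of 1.4 kcal/mol with the methylthio member as the lower.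

With the change of the kind of energy the hydrogen member's barrier moves by -1.9 kcal/mol and the methylthio member's by -1.8 kcal/mol; with its sign, as the methylthio member's barrier less the hydrogen member's, the gap reads -1.5 kcal/mol and then -1.4 kcal/mol: a move of 0.1 kcal/mol.

With 416 pairs of 385 reactions of this class counted, the sizes of the moves have these medians: 1.9 kcal/mol for a barrier, 0.1 kcal/mol for a gap; for eight of ten gaps the move is 0.1 kcal/mol or less; taken over the 71 pairs whose gap is called in electronic energy: the same order in the zero-point-corrected energy in 59, the other order in none, too close to call in 12; this pair is among those counted.

Turning to a further pair of the class, the gap in the zero-point-corrected energy is estimated as the gap in electronic energy, plus or minus 0.1 kcal/mol in eight cases of ten; the barriers themselves move at least twice as far: 1.9 kcal/mol in the median against 0.1 kcal/mol; the 0.1 kcal/mol comes from the spread of the gaps' moves and says nothing of the error of the harmonic treatment.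

Here the gap moves by 0.1 kcal/mol, which is within the allowance of 0.1 kcal/mol; the order of the two holds, with the methylthio member the lower in electronic energy as in the zero-point-corrected energy.

How often such an estimate holds was counted on some computed cases of the class; for further cases it may hold less often.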